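I start with what is drawn. One molecule is `[BH3-][NH3+]`: a boron with a formal negative charge, bonded to a nitrogen with a formal positive charge, and hydrogens on both. The other is `COC[C:9](C)=[O:2]`, a ketone. Its carbonyl carbon C9 carries a methyl group on one side and a methylene group on the other, and that methylene group is bonded to a methoxy oxygen. O2 is the carbonyl oxygen.

With labels the whole step is `[BH3-:5][NH3+:7].COC[C:9](C)=[O:2]>>[BH2:5][NH2:7].COC[C@@H:9](C)[OH:2]`. I go through the bonds one at a time. H5 sits on B5 in the reactant and on C9 in the product. So B5-H5 breaks and H5-C9 forms. H7 sits on N7 in the reactant and on O2 in the product. So H7-N7 breaks and H7-O2 forms. That makes two bonds that form and two that break. C9-O2 drops to a single bond. What is left of the first molecule is `BN`. The ketone has become the alcohol `COC[C@@H:9](C)[OH:2]`, and C9 is now a stereocentre with four different groups on it.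

Now I need energies, and I fix the convention before any of them: the level is B3LYP-D3(BJ)/def2-SVP in the gas phase and the energies are given in electronic energy, unless something else is named; a barrier is counted from the separated molecules. The saddle point and the minima on both sides were optimised at that level. Every other level is a single point on those same structures.

What is open? How high is the barrier of this double hydrogen transfer? How far does that number differ between these levels? And what does the step release?

I take the shifts ahead of the barriers, and I keep a fixed order of levels. I begin here: in electronic energy in the gas phase, the change from B3LYP-D3(BJ)/def2-SVP to ωB97M-V/def2-TZVP//B3LYP-D3(BJ)/def2-SVP raises the barrier, counted from the separated molecules, by 6.3 kcal/mol. Then the next level: in electronic energy in the gas phase, the change from B3LYP-D3(BJ)/def2-SVP to ωB97X-D/6-311+G(d,p)//B3LYP-D3(BJ)/def2-SVP raises the barrier, counted from the separated molecules, by 4.7 kcal/mol. Then the third: in electronic energy in the gas phase, the change from B3LYP-D3(BJ)/def2-SVP to ωB97X-D/def2-TZVP//B3LYP-D3(BJ)/def2-SVP raises the barrier, counted from the separated molecules, by 5.7 kcal/mol.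

Now the barriers themselves. At the geometry's own level the saddle point has a barrier in electronic energy above the separated molecules at B3LYP-D3(BJ)/def2-SVP in the gas phase that comes to 0.4 kcal/mol. The single points come in the order I fixed. I write down a barrier in electronic energy above the separated molecules at ωB97M-V/def2-TZVP//B3LYP-D3(BJ)/def2-SVP in the gas phase that comes to 6.7 kcal/mol. Next to it I put a barrier in electronic energy above the separated molecules at ωB97X-D/6-311+G(d,p)//B3LYP-D3(BJ)/def2-SVP in the gas phase that comes to 5.0 kcal/mol. The series closes with a barrier in electronic energy above the separated molecules at ωB97X-D/def2-TZVP//B3LYP-D3(BJ)/def2-SVP in the gas phase that comes to 6.1 kcal/mol.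

The reaction energies get their own turn. For the geometry's own level the calculation finds a reaction energy in electronic energy between the separate, relaxed molecules of the two sides at B3LYP-D3(BJ)/def2-SVP in the gas phase that comes to -21.6 kcal/mol. The single points on the minima yield a reaction energy in electronic energy between the separate, relaxed molecules of the two sides at ωB97M-V/def2-TZVP//B3LYP-D3(BJ)/def2-SVP in the gas phase that comes to -23.1 kcal/mol. After it I note a reaction energy in electronic energy between the separate, relaxed molecules of the two sides at ωB97X-D/6-311+G(d,p)//B3LYP-D3(BJ)/def2-SVP in the gas phase that comes to -23.9 kcal/mol. The remaining entry is a reaction energy in electronic energy between the separate, relaxed molecules of the two sides at ωB97X-D/def2-TZVP//B3LYP-D3(BJ)/def2-SVP in the gas phase that comes to -22.7 kcal/mol.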